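`CC(C)(C)[C:8]1=[CH:11][C@:7]2(C(F)(F)F)[C:2](=O)[O:1][C@H:10]1[CH:9]=[CH:3]2>>O=[C:2]=[O:1].CC(C)(C)[c:8]1[cH:10][cH:9][cH:3][c:7](C(F)(F)F)[cH:11]1`

`O=[N+]([O-])c1ccc([C:8]2=[CH:11][C@@:7]3(C(F)(F)F)[C:2](=O)[O:1][C@@H:10]2[CH:9]=[CH:3]3)cc1>>O=[C:2]=[O:1].O=[N+]([O-])c1ccc(-[c:8]2[cH:10][cH:9][cH:3][c:7](C(F)(F)F)[cH:11]2)cc1`

Taken from left to right as drawn, the one reaction is a retro-Diels-Alder loss of carbon dioxide from the bicyclic adduct of a 2-pyrone and an alkyne and so is the other.

The tert-butyl member and the 4-nitrophenyl member share their core: the left-hand side of each is a six-membered carbon ring bridged by a lactone unit, and the right-hand side of each is carbon dioxide plus a benzene ring carrying a trifluoromethyl group. In both, the bridge runs from C7, which holds the trifluoromethyl group, through the carbonyl carbon C2 and the oxygen O1 to C10. Two bonds break: C7-C2 and C10-O1. The right-hand side has no bond between atoms that stand unbonded on the left. O1-C2 rises to a double bond in carbon dioxide. On the left, C11-C8 and C3-C9 are drawn as double bonds, and C7-C3, C7-C11, C9-C10 and C10-C8 as single bonds; on the right, each of these is a bond of the benzene ring.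

The one group changed is the group on C8: tert-butyl in one member, 4-nitrophenyl in the other. On the left, C8 is a carbon of the C11-C8 double bond, bonded directly to C10, so the group stands next to an atom that loses a bond, with C11 between C8 and C7. On the right, the group stands on the benzene ring at C8, between C10 and C11. In the 4-nitrophenyl member, the nitro group sits on the phenyl carbon opposite the one joined to C8.

For both members the reaction energy is taken between the separate, relaxed molecules of the two sides, right-hand side less left-hand side; the reaction energies compared are electronic ones, from the single level B3LYP-D3(BJ)/def2-SVP; two reaction energies within 1.0 kcal/mol of each other are too close to call; otherwise the more negative one is named as the lower; the four numbers rest on the structures optimised in the gas phase.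

In the gas phase the tert-butyl member shows a reaction energy of -46.5 kcal/mol, the 4-nitrophenyl member one of -49.2 kcal/mol; the 4-nitrophenyl member's reaction energy is the lower of the two, by 2.7 kcal/mol.

Taken in a conductor-like polarizable continuum model of acetonitrile, the reaction energy is -43.4 kcal/mol in the tert-butyl member's case and -46.0 kcal/mol in the 4-nitrophenyl member's; the two differ by 2.6 kcal/mol, with the 4-nitrophenyl member the lower.

Run the 4-nitrophenyl member's reaction forwards and the tert-butyl member's backwards, on paper: the energy of that exchange is the 4-nitrophenyl member's reaction energy less the tert-butyl member's.

The shifts from the gas phase to the conductor-like model of acetonitrile are +3.1 kcal/mol (the tert-butyl member) and +3.2 kcal/mol (the 4-nitrophenyl member); with its sign, the difference is -2.7 kcal/mol before and -2.6 kcal/mol after the change, 0.1 kcal/mol apart.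

For 326 pairs from 245 reactions of the class, the median shift of a reaction energy is 3.1 kcal/mol in size, the median change of a difference 0.3 kcal/mol; eight in ten differences change by 0.5 kcal/mol or less; for the 247 pairs that can be ranked in the gas phase, the ranking in the conductor-like model of acetonitrile is the same in 234, reversed in none and too close to call in 13; this pair was itself counted.

Given a further pair from this class, take the difference as it stands in the gas phase and use that value in the conductor-like model of acetonitrile: eight pairs out of ten stay within 0.5 kcal/mol; in 234 of the 247 ranked pairs the lower member stays the same; one reaction energy alone shifts by 3.1 kcal/mol in the median, at least double the 0.3 kcal/mol of a difference; what is measured is the change of medium, not the error of the continuum model.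

In this pair the difference changes by 0.1 kcal/mol, within the rule's 0.5 kcal/mol; and the 4-nitrophenyl member keeps the lower reaction energy from the gas phase to the conductor-like model of acetonitrile.

How often such an estimate holds was counted on some computed cases of the class; for further cases it may hold less often.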